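`C=[C:9]=[CH:2][CH:6](C)[C:1](C)=O`

An acetyl group sits on C6, and an allene unit stands next to C6, in this step: `C=[C:9]=[CH:2][CH:6](C)[C:1](C)=O>>C=[C:9]([C:1](C)=O)/[CH:2]=[CH:6]\C`. By its class are meant the steps of two public data sets, computed anew, that share its pattern of bonds formed, broken and changed in order between the same elements.

What is the reactant? It is an open-chain ketone. C1 is the carbonyl carbon; it bears the oxygen and a methyl group, and it is bonded to C6. C6 bears a methyl group and a hydrogen, and it is bonded to C2. C2 bears one hydrogen and is double-bonded to C9, the central carbon of the allene unit. C9 is double-bonded in turn to a terminal methylene group. The molecule holds no ring, and the carbonyl oxygen is its one heteroatom.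

Which bonds change? One bond forms and one breaks. C1-C9 is the new bond, and C1-C6 breaks. C2-C6 rises to a double bond, and C9-C2 drops to a single bond. The double bond between C9 and the methylene carbon stands in both structures, and so does the carbonyl group at C1. No hydrogen changes its carbon, and reactant and product are neutral isomers.

What does the saddle point hold? There the reacting atoms form a ring of four atoms: C1, C9, C2 and C6.

What is new in the product? It is an open-chain diene that carries a ketone. C9 now bears the acetyl group beside its methylene group. The new double bond joins C2 and C6, each with one hydrogen, and C6 keeps its methyl group, drawn cis to C9 across that bond.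

The geometries come from B3LYP-D3(BJ)/def2-SVP; the barriers, electronic energies in the gas phase, count from the minimum at the reactant end of the path.

The barrier of this step: 65.6 kcal/mol at M06-2X/def2-TZVP; 67.5 kcal/mol at ωB97M-V/def2-TZVP; the move, +1.9 kcal/mol.

That move has a median of +0.4 kcal/mol in its class (808 steps computed alike) and runs from -1.1 kcal/mol to +2.2 kcal/mol in eight of ten: this step lies inside that span.

The class's median move, +0.4 kcal/mol, is small: what counts on a next step of this class computed alike is the allowance: the barrier at M06-2X/def2-TZVP with the median added came within 1.8 kcal/mol of the barrier at ωB97M-V/def2-TZVP in eight of ten or more of these steps.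

For this step the sum is 66.0 kcal/mol and the barrier at ωB97M-V/def2-TZVP 67.5 kcal/mol: 1.5 kcal/mol apart, within the allowance; with nothing added the two barriers lie 1.9 kcal/mol apart; this step is itself among the 808 steps counted.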